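What has to be known first is what stands on the reacting atoms. The step as drawn is `COC(=O)[N:4]=[N+:3]=[N-:8].C[C:7]#[C:1]C(F)F>>COC(=O)[n:4]1[n:3][n:8][c:7](C)[c:1]1C(F)F`. In the azide, N4 carries the methoxycarbonyl group, N3 is the middle nitrogen of the chain, and N8 is the terminal nitrogen, which bears no substituent. In the alkyne, C7 carries a methyl group and C1 carries a difluoromethyl group. As drawn, from left to right, this step is a 1,3-dipolar cycloaddition of an azide to an alkyne. Which bonds have to be made? The drawing answers that much: two bonds form, N4-C1 and N8-C7. The product holds a five-membered ring of N4, N3, N8, C7 and C1.

The drawing gives no energy, and a barrier for this step has to be tied to a level before it can be quoted. The saddle point and the minima on both sides were optimised at B3LYP-D3(BJ)/def2-SVP. Every other level here is a single point on those geometries. So what must be asked? What barrier does the level of the optimisation give? What do the two single points give? And by how much does each differ from the level of the optimisation?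

For all that comes next, the level here is B3LYP-D3(BJ)/def2-SVP in the gas phase and the kind of energy electronic energy, save where another is named; a barrier is measured from the complex of the two partners. The step faces a barrier of 21.5 kcal/mol above the complex of the two partners, in electronic energy at B3LYP-D3(BJ)/def2-SVP in the gas phase. The first single point brings a barrier of 25.5 kcal/mol above the complex of the two partners, in electronic energy at ωB97X-D/6-311+G(d,p)//B3LYP-D3(BJ)/def2-SVP in the gas phase. The second single point brings a barrier of 26.9 kcal/mol above the complex of the two partners, in electronic energy at ωB97X-D/def2-TZVP//B3LYP-D3(BJ)/def2-SVP in the gas phase.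

A barrier leaves the far end of the path open. What separates the two minima? The optimisation itself yields a -57.3 kcal/mol reaction energy between the minima at the two ends of the path, in electronic energy at B3LYP-D3(BJ)/def2-SVP in the gas phase. The first single point comes to a -58.7 kcal/mol reaction energy between the minima at the two ends of the path, in electronic energy at ωB97X-D/6-311+G(d,p)//B3LYP-D3(BJ)/def2-SVP in the gas phase. The second single point arrives at a -57.4 kcal/mol reaction energy between the minima at the two ends of the path, in electronic energy at ωB97X-D/def2-TZVP//B3LYP-D3(BJ)/def2-SVP in the gas phase.

That leaves the last question, the size of each difference in the barrier, taken in the same order. Set against B3LYP-D3(BJ)/def2-SVP, ωB97X-D/6-311+G(d,p)//B3LYP-D3(BJ)/def2-SVP raises the barrier, counted from the complex of the two partners, by 4.0 kcal/mol, both in electronic energy in the gas phase. For the second single point, set against B3LYP-D3(BJ)/def2-SVP, ωB97X-D/def2-TZVP//B3LYP-D3(BJ)/def2-SVP raises the barrier, counted from the complex of the two partners, by 5.4 kcal/mol, both in electronic energy in the gas phase.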